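We begin with the ring in which the bonds change: six reacting atoms at the saddle point, read off the step `C[C:1]([CH:4]=[CH2:9])=[CH2:6].c1cc(C[CH:7]=[O:8])co1>>C[C:1]1=[CH:4][CH2:9][O:8][C@H:7](Cc2ccoc2)[CH2:6]1`. Going round it, we meet C6, C1, C4, C9, O8 and C7, and the transition state is endo. The step drawn here, read from left to right, is a hetero-Diels-Alder reaction of a diene with a heterodienophile.

On the left stand `[CH2:9]=[CH:4][C:1](=[CH2:6])C`, with a methyl group on C1, and `[O:8]=[CH:7]Cc1ccoc1`, whose aldehyde carbon C7 carries a methylene link to a furan ring. Between the two molecules, C6-C7 forms and C9-O8 forms. C1-C4 rises to a double bond, C6-C1 drops to a single bond, C4-C9 drops to a single bond and C7-O8 drops to a single bond. The product `C[C:1]1=[CH:4][CH2:9][O:8][C@H:7](Cc2ccoc2)[CH2:6]1` is a six-membered ring holding O8, with the methyl group still on C1.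

The saddle point and the minima on both sides are optimised at B3LYP-D3(BJ)/def2-SVP in the gas phase, and every other level on our board is a single point on those geometries. How high is the barrier, how much energy does the step release, and how far do those numbers differ from level to level?

The level is B3LYP-D3(BJ)/def2-SVP in the gas phase, the energies are given in electronic energy and a barrier is counted from the separated molecules, unless something else is named. We write down an 18.4 kcal/mol barrier at B3LYP-D3(BJ)/def2-SVP in the gas phase, in electronic energy, above the separated molecules. Beside it goes a reaction energy of -28.3 kcal/mol at B3LYP-D3(BJ)/def2-SVP in the gas phase, in electronic energy, between the separate, relaxed molecules of the two sides.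

Now we take the dispersion term away and keep the basis set. That leaves a 27.8 kcal/mol barrier at B3LYP/def2-SVP//B3LYP-D3(BJ)/def2-SVP in the gas phase, in electronic energy, above the separated molecules. The other entry in this row is a reaction energy of -22.0 kcal/mol at B3LYP/def2-SVP//B3LYP-D3(BJ)/def2-SVP in the gas phase, in electronic energy, between the separate, relaxed molecules of the two sides. At B3LYP-D3(BJ)/def2-SVP, in electronic energy, the D3(BJ) dispersion term lowers the barrier, counted from the separated molecules, by 9.4 kcal/mol.

Next we restore the dispersion term and change the basis set. This row opens with a 17.6 kcal/mol barrier at B3LYP-D3(BJ)/6-31G(d)//B3LYP-D3(BJ)/def2-SVP in the gas phase, in electronic energy, above the separated molecules. It closes with a reaction energy of -28.3 kcal/mol at B3LYP-D3(BJ)/6-31G(d)//B3LYP-D3(BJ)/def2-SVP in the gas phase, in electronic energy, between the separate, relaxed molecules of the two sides. Against our starting row, set against B3LYP-D3(BJ)/def2-SVP, B3LYP-D3(BJ)/6-31G(d)//B3LYP-D3(BJ)/def2-SVP moves the barrier, counted from the separated molecules, by 0.8 kcal/mol: the two values count as about the same; both barriers are in electronic energy in the gas phase.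

We keep that basis set and move to a new name. The board now takes a 20.2 kcal/mol barrier at M06-2X/6-31G(d)//B3LYP-D3(BJ)/def2-SVP in the gas phase, in electronic energy, above the separated molecules. Under it we add a reaction energy of -34.6 kcal/mol at M06-2X/6-31G(d)//B3LYP-D3(BJ)/def2-SVP in the gas phase, in electronic energy, between the separate, relaxed molecules of the two sides. Set against B3LYP-D3(BJ)/def2-SVP, M06-2X/6-31G(d)//B3LYP-D3(BJ)/def2-SVP raises the barrier, counted from the separated molecules, by 1.8 kcal/mol; both barriers are in electronic energy in the gas phase.

What about the triple-zeta basis set? Here we note a 24.1 kcal/mol barrier at M06-2X/def2-TZVP//B3LYP-D3(BJ)/def2-SVP in the gas phase, in electronic energy, above the separated molecules. Its partner is a reaction energy of -28.8 kcal/mol at M06-2X/def2-TZVP//B3LYP-D3(BJ)/def2-SVP in the gas phase, in electronic energy, between the separate, relaxed molecules of the two sides. Set against B3LYP-D3(BJ)/def2-SVP, M06-2X/def2-TZVP//B3LYP-D3(BJ)/def2-SVP raises the barrier, counted from the separated molecules, by 5.7 kcal/mol; both barriers are in electronic energy in the gas phase.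

One name remains on our board. It brings a 24.9 kcal/mol barrier at ωB97X-D/def2-TZVP//B3LYP-D3(BJ)/def2-SVP in the gas phase, in electronic energy, above the separated molecules. With it comes a reaction energy of -27.4 kcal/mol at ωB97X-D/def2-TZVP//B3LYP-D3(BJ)/def2-SVP in the gas phase, in electronic energy, between the separate, relaxed molecules of the two sides. Set against B3LYP-D3(BJ)/def2-SVP, ωB97X-D/def2-TZVP//B3LYP-D3(BJ)/def2-SVP raises the barrier, counted from the separated molecules, by 6.5 kcal/mol; both barriers are in electronic energy in the gas phase.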